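The bonds to be broken in `CC(=O)N(C)[C@]1(C)C[C@@H:3]2[CH:8]=[N:5][C@H:2]1[N:9]=[N:4]2>>CC(=O)N(C)[C@]1(C)C[CH:3]=[CH:8][N:5]=[CH:2]1.[N:4]#[N:9]` are C3-N4 and N9-C2. No bond has to form between atoms that start apart. N4 and N9 leave the bicycle as dinitrogen, `N#N`, and a six-membered ring remains that holds C3, C8, N5 and C2. Within this ring, C3-C8 rises to a double bond, N5-C8 drops to a single bond and C2-N5 rises to a double bond, while outside it N4-N9 rises to a triple bond.

The second member of the pair is `CC1(C)C[C@@H:3]2[CH:8]=[N:5][C@H:2]1[N:9]=[N:4]2`, which carries the same labels. The two reactants differ at one ring carbon, the quaternary carbon bonded to C2 and to a methylene group, and that methylene group is in turn bonded to C3. In `CC1(C)C[C@@H:3]2[CH:8]=[N:5][C@H:2]1[N:9]=[N:4]2` this carbon bears two methyl groups, whereas in `CC(=O)N(C)[C@]1(C)C[C@@H:3]2[CH:8]=[N:5][C@H:2]1[N:9]=[N:4]2` one of them is replaced by an acetyl(methyl)amino group. The change therefore stands on an atom next to C2, which loses a bond, and C3, the other atom that loses a bond, lies one methylene group beyond that carbon. It touches neither C8 nor N5 directly.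

What does this replacement do to the barrier? How do N9-C2, the bond nearest the new group, and C3-N4 stand at the transition state? Where does the step end?

For the energies, what follows is electronic energy at ωB97M-V/def2-TZVP on geometries from B3LYP-D3(BJ)/def2-SVP in the gas phase wherever nothing else is named, with each barrier counted from the reactant at its lowest located minimum. From the methyl member to the acetyl(methyl)amino member the barrier in electronic energy above the reactant at its lowest located minimum at ωB97M-V/def2-TZVP//B3LYP-D3(BJ)/def2-SVP in the gas phase goes up by 1.8 kcal/mol, from 10.8 kcal/mol to 12.6 kcal/mol.

The transition states come next, and by bond order is meant the Wiberg bond order in the IAO basis, by charge the IAO charge, at B3LYP-D3(BJ)/def2-SVP. N9-C2 is the bond to examine beside the substituted carbon, and C3-N4 is its partner across the ring. C3-N4 and N9-C2 are about equally far along at the transition state of the acetyl(methyl)amino member. Setting the two members side by side, the two members are about the same in the mean share of their change in bond order that the two breaking bonds have made, the charge on C3, the charge on N4, the charge on N9, the charge on C2 and the synchronicity, all at the transition state.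

The end of the step is the loss of dinitrogen and the formation of the six-membered ring. For this step, the reaction energy in electronic energy between the separate, relaxed molecules of the two sides at ωB97M-V/def2-TZVP//B3LYP-D3(BJ)/def2-SVP in the gas phase for the methyl member, -33.8 kcal/mol, and that for the acetyl(methyl)amino member, -33.0 kcal/mol, are about the same.

Finally, the barriers of the pair stand side by side once more: the barrier in electronic energy above the reactant at its lowest located minimum at B3LYP-D3(BJ)/def2-SVP in the gas phase for the methyl member, 7.5 kcal/mol, is lower than that for the acetyl(methyl)amino member, 9.0 kcal/mol.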